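Question: for the step `C/[N:3]=[C:9](\O)[C:6](=[O:5])[NH:4]O>>C[N:3]([C:9](O)=[C:6]=[O:5])[NH:4]O`, how high is the barrier, how long are the two partial bonds at the saddle point, and where along the path does the saddle point stand?

The forecaster could see the two drawn structures, the bonds that change, the level and the medium. It could see no energy, no length and no bond order of the calculation. The reactant is `C/[N:3]=[C:9](\O)[C:6](=[O:5])[NH:4]O` and the product is `C[N:3]([NH:4]O)[C:9](O)=[C:6]=[O:5]`. In the reactant N4 bears a hydrogen and a hydroxyl group and is bonded to the carbonyl carbon C6. C6 is bonded to C9, and C9 bears a hydroxyl group and is doubly bonded to N3, which carries the methyl group. In the step N4-N3 forms and N4-C6 breaks. In the drawn product C9-N3 drops to a single bond and C6-C9 rises to a double bond. The nitrogen N4 thus moves from C6 to N3 across C9, and the reacting atoms N3, C9, C6 and N4 form a ring of four atoms at the transition state.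

The forecaster reasoned that the lone pair on N3 would have to attack N4 while N4 leaves C6. It thought that nothing in the molecule would make this easy. In the forecaster's view the attacking lone pair would be only that of an imine nitrogen, and the departing nitrogen would be a poor leaving group. The forecaster judged that the cumulated product should be less stable than the amide from which it comes. It reasoned that the two hydroxyl groups could give some help, but it thought that this help would not offset the cost of the small ring. The forecaster concluded that the barrier should be the one it thought typical of four-centre shifts in neutral closed-shell molecules. For the geometry the forecaster pictured the breaking bond as stretched past a single bond. It expected the forming bond to be about as far along in its own change. The forecaster inferred that a saddle point with both partial bonds near their midpoints should be central.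

Now the calculation, beginning with the geometry of the four-membered ring. At the start the optimised structure has N4-C6 measuring 1.33 Å at the reactant end of the path. At the saddle point the same bond appears as N4-C6 measuring 1.56 Å at the transition state. On this breaking bond, the forecast of 1.95 Å for N4-C6 is 0.39 Å longer than the calculated value. The other partial bond of the ring is found as N4-N3 measuring 1.76 Å, and the path ends with N4-N3 measuring 1.40 Å at the product end of the path. The blind forecast of 1.85 Å for N4-N3 at the transition state is 0.09 Å longer than the calculated value and counts as a hit.

The next question is how far the bonds have changed when the saddle point is reached. A convention is needed here: bond orders are Wiberg bond orders in the IAO basis and charges are IAO charges, at B3LYP-D3(BJ)/def2-SVP. The two partial bonds carry a bond order of 0.66 for N4-N3 at the transition state and a bond order of 0.77 for N4-C6. Expressed as progress, N4-N3 has made 63% of its change in bond order, and N4-C6 has made 41% of its change in bond order. By this measure the forming bond is ahead of the breaking bond, whereas the forecaster expected them to be about equally far along. For the pair, on average the two forming and breaking bonds stand at 52% of their change in bond order. The bonds of the chain that only change their order show a bond order of 1.38 for C6-C9, a bond order of 1.58 for C6-O5 (which is drawn as a double bond in both reactant and product, and changes only in its computed order) and a bond order of 1.11 for C9-N3. The same analysis yields a synchronicity of 0.80 at the transition state, and along the path the bonds change in one stage. As to the place of the saddle point, the blind forecast that the transition state would be central holds: this is a central transition state.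

The energies remain. Their convention: the level is ωB97M-V/def2-TZVP//B3LYP-D3(BJ)/def2-SVP in the gas phase and the energies are given in electronic energy, unless something else is named; a barrier is counted from the minimum at the reactant end of the path. The two ends of the path are separated by a 63.1 kcal/mol reaction energy in electronic energy between the minima at the two ends of the path at ωB97M-V/def2-TZVP//B3LYP-D3(BJ)/def2-SVP in the gas phase. The climb to the saddle point comes out as a 99.6 kcal/mol barrier in electronic energy above the minimum at the reactant end of the path at ωB97M-V/def2-TZVP//B3LYP-D3(BJ)/def2-SVP in the gas phase. Against that height, the blind forecast of 48.0 kcal/mol for the barrier in electronic energy above the minimum at the reactant end of the path at ωB97M-V/def2-TZVP//B3LYP-D3(BJ)/def2-SVP in the gas phase lies 51.6 kcal/mol under the calculated value.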